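Groups at the reacting atoms: ethane on one side, and on the other methyl acetimidate, whose reacting carbon carries a methyl group, a methoxy oxygen and a doubly bonded nitrogen with one hydrogen on it: `C[CH3:7].[H]/N=[C:1](/C)[O:9]C>>C[OH:9].[H]/N=[C:1](/C)[CH2:7]C`. The bonds that change in this step: a carbon-carbon bond forms, a hydrogen-oxygen bond forms, a carbon-hydrogen bond breaks and a carbon-oxygen bond breaks; the members of its class, steps that start from two molecules, drawn from a public data set and recomputed here, share this pattern. In the steps of one class the same bonds change and the same ones share an atom; the members have at most 10 non-hydrogen atoms.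

Ethane, `C[CH3:7]`, is all carbon and hydrogen, and its two carbons are equivalent as drawn. C7 is the labelled one, with a methyl group and three hydrogens on it, H7 among them. In `[H]/N=[C:1](/C)[O:9]C` the atom C1 is the imidate carbon and O9 is the methoxy oxygen, bridging C1 and a methyl carbon. Both molecules are neutral and open-chain. The hydrogen H7 goes from carbon to oxygen, and C7 takes the place of O9 on C1: C7-H7 breaks, C1-O9 breaks, and C1-C7 and O9-H7 are the new bonds. At the saddle point C1, C7, H7 and O9 form a ring of four atoms. New in the products: O9 now bears the former H7 and its methyl group, in methanol, `CO`, and C1 now bears an ethyl group through C7, in the imine `[H]/N=[C:1](/C)[CH2:7]C`, where C7 holds C1, its methyl group and two hydrogens.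

Barriers from the separated molecules, in electronic energy, in the gas phase, on geometries optimised at B3LYP-D3(BJ)/def2-SVP. Between M06-2X/def2-TZVP and ωB97M-V/def2-TZVP this step's barrier moves by -0.8 kcal/mol: from 88.8 kcal/mol to 88.0 kcal/mol. Its class, 72 steps computed alike, has a median of -0.8 kcal/mol for that change, with eight of ten from -1.4 kcal/mol to -0.3 kcal/mol: this step lies inside that span. What carries over to a next step computed alike is the barrier at M06-2X/def2-TZVP plus the class's median, with an allowance of 0.6 kcal/mol, as an estimate of the barrier at ωB97M-V/def2-TZVP: it held in eight of ten or more of these steps. If nothing is added, this step's barrier at M06-2X/def2-TZVP is 0.8 kcal/mol off the one at ωB97M-V/def2-TZVP; once the median is added the distance is 0.0 kcal/mol (the sum: 88.0 kcal/mol): within the allowance. This step is itself among the 72 steps counted.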